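In the reaction `F[C:5]([CH:9]=[CH2:6])=[CH2:7].c1coc([CH:2]=[S:4])n1>>F[C:5]1=[CH:9][CH2:6][S:4][C@H:2](c2ncco2)[CH2:7]1`, a fluorine atom sits on C5, next to the methylene end C7 of the diene, and an oxazole ring sits on C2, the carbon of the thioaldehyde. The step drawn here, read from left to right, is a hetero-Diels-Alder reaction of a diene with a thiocarbonyl compound. The diene `[CH2:6]=[CH:9][C:5](=[CH2:7])F` is a chain of four carbons, C7, C5, C9 and C6, with double bonds C7-C5 and C9-C6 linked through C5-C9; C7 and C6 are its methylene ends, and C9 bears one hydrogen. The thioaldehyde `[S:4]=[CH:2]c1ncco1` has the double bond C2-S4, and C2 bears one hydrogen; the oxazole ring is attached through its carbon between the ring oxygen and the ring nitrogen. Two bonds form: C7-C2 between two carbons and C6-S4 between carbon and sulfur. C7-C5, C9-C6 and C2-S4 each drop to a single bond, and C5-C9 rises to a double bond. The product `F[C:5]1=[CH:9][CH2:6][S:4][C@H:2](c2ncco2)[CH2:7]1` has a new six-membered ring of five carbons and one sulfur, in which C5 bears the fluorine on the new double bond and C2 is a stereocentre bearing hydrogen and the oxazole ring. On geometries from B3LYP-D3(BJ)/def2-SVP throughout: electronic energies in the gas phase, with barriers from the separated molecules. 7.7 kcal/mol at M06-2X/def2-TZVP, 8.0 kcal/mol at ωB97M-V/def2-TZVP: this step's barrier moves by +0.3 kcal/mol between the two. In its class 148 steps are computed alike, median move +0.6 kcal/mol; eight of ten moves range from -0.5 kcal/mol to +1.2 kcal/mol: this step lies inside that span. Here the allowance outweighs the class's median move, +0.6 kcal/mol; for a next step computed alike expect the barrier at ωB97M-V/def2-TZVP within 1.1 kcal/mol of its barrier at M06-2X/def2-TZVP plus the class's median: in eight of ten cases or more a counted step stayed within the allowance. Left as it stands, this step's 7.7 kcal/mol at M06-2X/def2-TZVP lies 0.3 kcal/mol from its barrier at ωB97M-V/def2-TZVP; counting the median in, the sum is 8.3 kcal/mol, the distance 0.3 kcal/mol: within the allowance. This step does not belong to the 148 steps counted.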